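Note to self, the bonds to track in `C/[N:7]=[CH:1]/[O:2][C:6](=O)C1CCCC1>>C[N:7]([CH:1]=[O:2])[C:6](=O)C1CCCC1`: N7-C6 and O2-C6.

As drawn, from left to right, this step is a Mumm rearrangement.

The reactant is a single molecule, and its reacting atoms run in a line: N7, C1, O2, C6. N7 carries a methyl group and is double-bonded to C1. C1 carries one hydrogen and a single bond to O2. O2 is bonded on to C6, a carbonyl carbon whose other substituent is a cyclopentane ring, attached through one ring carbon. As drawn, the methyl group and O2 lie on opposite sides of the C1-N7 double bond. In the step, N7-C6 forms and O2-C6 breaks: C6 passes from O2 to N7, two atoms that share C1 as a neighbour. C1-O2 rises to a double bond, and C1-N7 drops to a single bond. The product is an isomer of the reactant. Its N7 has three carbon neighbours: the methyl carbon, C1 and C6. C1 is a formyl carbon, and N7 carries two carbonyl groups.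

A solvent model enters by single points alone, on the geometries optimised in the gas phase; the zero of every barrier is the reactant at its lowest located minimum; every barrier here is an electronic energy at B3LYP-D3(BJ)/def2-SVP. For this step the calculation gives a barrier of 18.6 kcal/mol in a conductor-like polarizable continuum model of acetonitrile and of 18.3 kcal/mol in the SMD (solvation model based on density) continuum model of acetonitrile: a change of -0.3 kcal/mol. In the class as counted, 155 steps, the shift of the barrier has -0.5 kcal/mol as its median and -0.8 kcal/mol to -0.3 kcal/mol as the span of eight in ten; this step belongs to those counted and lies at the upper edge of that span. As for a further step of this class, the estimate of the barrier in the SMD model of acetonitrile is the value in the conductor-like model of acetonitrile less 0.5 kcal/mol, plus or minus 0.3 kcal/mol (so far does the span reach from its median); the margin tells how well the one model's barrier can stand in for the other's, nothing on either model's accuracy; the margin of this class is larger than half of its median shift (0.3 kcal/mol against 0.5 kcal/mol): in eight of ten counted steps the barrier shifts the same way, by -0.8 kcal/mol at one end and -0.3 kcal/mol at the other. On the present step 18.6 kcal/mol less 0.5 kcal/mol comes out at 18.1 kcal/mol, while the SMD model of acetonitrile gives 18.3 kcal/mol, so that 0.2 kcal/mol lies between the two, inside the margin; with nothing taken off the gap would be 0.3 kcal/mol.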